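`C=[C:4]([NH2:5])[NH:2][C:8]#N`

On C4 of the reactant sit three groups as drawn: a methylene group joined by a carbon-carbon double bond, the amino group with nitrogen N5, and the nitrogen N2, which holds one hydrogen and carries a cyano group whose carbon is C8. The step is drawn as `C=[C:4]([NH2:5])[NH:2][C:8]#N>>C=[C:4]=[NH:2].N#[C:8][NH2:5]`. This step is classed by the bonds that change in it: a carbon-nitrogen bond forms, two carbon-nitrogen bonds break and a carbon-nitrogen single bond becomes a double bond; the other members are steps that start from one molecule, taken from a public data set and computed anew, that share this pattern. In the steps of one class the same bonds change and the same ones share an atom; the members have at most 10 non-hydrogen atoms. The reactant `C=[C:4]([NH2:5])[NH:2][C:8]#N` is an open-chain alkene with two nitrogens on the same carbon. Its amino nitrogen N5 holds two hydrogens, and C8 is triply bonded to a nitrogen that carries no label. N5 and C8 share no bond in the reactant; the chain N5, C4, N2, C8 links them. In the step, N5-C8 forms, while N2-C8 and C4-N5 break, and N2-C4 rises to a double bond. At the saddle point these reacting atoms form a ring of four atoms. Two molecules come away from it: the ketenimine `C=[C:4]=[NH:2]`, in which C4 now bears N2 by a double bond, and cyanamide `N#[C:8][NH2:5]`, in which the cyano carbon C8 now bears the amino group. Electronic energies in the gas phase, barriers from the minimum at the reactant end of the path; both levels on geometries from B3LYP-D3(BJ)/def2-SVP. From B3LYP-D3(BJ)/def2-SVP to ωB97M-V/def2-TZVP this step's barrier goes from 70.4 kcal/mol to 68.8 kcal/mol: by -1.6 kcal/mol. Its class, 162 steps computed alike, has a median of +0.1 kcal/mol for that change, with eight of ten from -2.4 kcal/mol to +4.5 kcal/mol: this step lies inside that span. The class's median move is small, +0.1 kcal/mol, so it is the allowance that counts; take the barrier at B3LYP-D3(BJ)/def2-SVP of a next step computed alike and add the median of its class; the barrier at ωB97M-V/def2-TZVP should lie within 4.4 kcal/mol of that: it held in eight of ten or more of these steps. This step's own two misses: 1.6 kcal/mol with nothing added, 1.7 kcal/mol with the median added (70.5 kcal/mol against 68.8 kcal/mol); the second is within the allowance; here the barrier at B3LYP-D3(BJ)/def2-SVP taken as it is lies nearer than the sum. This step is one of the 162 steps counted.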